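Let us put the two structures side by side on the board and start where the forecaster started. The forecaster thought of a ring closure in which the two new sigma bonds would form at once. The forecaster reasoned that the trifluoromethyl group should pull electron density from the carbon end of the dipole, and that the enone should be short of electrons as well. The forecaster concluded that the two molecules would make a poorly matched pair, so the barrier should sit above that of an ordinary case. It reasoned that the climb should still stay limited, since a dipole of this kind was thought to cost little to bend.

On the geometry, the forecaster argued from orbital coefficients. It expected the carbon end of the dipole and the substituted alkene carbon to make the stronger contact, so that carbon-carbon distance should be the shorter of the two. The nitrogen end was expected to reach the terminal methylene carbon with a longer gap. Finally, the forecaster reasoned that a strong release of heat should place the transition state early, with both new bonds expected to be long.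

Now we name things properly. In our labels, partner A is `C[N-:1][N+:7]#[C:5]C(F)(F)F`, which bears N1, C5 and N7, and partner B is `[CH2:2]=[CH:8]C(=O)C(F)(F)F`, which bears C2 and C8. Reading the drawn structures, C5-C8 forms and N1-C2 forms, and the product is a ring of five atoms, `C[N:1]1[CH2:2][C@@H:8](C(=O)C(F)(F)F)[C:5](C(F)(F)F)=[N:7]1`, with the methyl group on N1 and a trifluoromethyl group on C5. The trifluoroacetyl group stays on C8. The reacting atoms at the saddle point make a ring of five as well, and the path we follow has the enone s-trans.

We turn to the carbon-carbon contact. The optimised saddle point has C5-C8 at 2.43 Å at the transition state. The forecast of 2.18 Å for C5-C8 came out 0.25 Å too short. What about the nitrogen end? There we find N1-C2 at 2.28 Å. On this second distance, the forecast of 2.50 Å for N1-C2 came out 0.22 Å too long.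

How are the frontier orbitals of the two molecules set against each other? In the calculation, the gap from the HOMO of partner B to the LUMO of partner A at B3LYP-D3(BJ)/def2-SVP, 6.5 eV, is larger than the gap from the HOMO of partner A to the LUMO of partner B at B3LYP-D3(BJ)/def2-SVP, 4.4 eV. A word on terms comes in here: by bond order is meant the Wiberg bond order in the IAO basis, by charge the IAO charge, at B3LYP-D3(BJ)/def2-SVP. Along with the gaps, partner A has given up 0.09 e of charge at the transition state.

Next we ask what the climb costs, and for that we need a convention: energies are given in enthalpy at B3LYP-D3(BJ)/def2-TZVP//B3LYP-D3(BJ)/def2-SVP in the gas phase, unless something else is named, and a barrier is counted from the separated molecules. Splitting the electronic energy at the saddle point into its parts, the 9.8 kcal/mol of electronic energy to distort partner A, the 3.4 kcal/mol of electronic energy to distort partner B and the electronic interaction energy of -15.2 kcal/mol between them add up to the barrier of -2.0 kcal/mol in electronic energy above the separated molecules at B3LYP-D3(BJ)/def2-SVP in the gas phase. Between the two molecules, the electronic distortion energy of partner B at B3LYP-D3(BJ)/def2-SVP in the gas phase, 3.4 kcal/mol, is smaller than that of partner A, 9.8 kcal/mol. For the enthalpy itself we keep one geometry and change the method: with the saddle point and the minima on both sides kept as optimised at B3LYP-D3(BJ)/def2-SVP, the barrier in enthalpy above the separated molecules in the gas phase comes to -1.4 kcal/mol at B3LYP-D3(BJ)/def2-SVP, -2.4 kcal/mol at B3LYP-D3(BJ)/6-31G(d), 2.9 kcal/mol at M06-2X/6-311+G(d,p), 2.0 kcal/mol at ωB97X-D/def2-SVP and 3.5 kcal/mol at B3LYP-D3(BJ)/def2-TZVP. Against the last of these values, the blind forecast of 11.0 kcal/mol for the barrier in enthalpy above the separated molecules at B3LYP-D3(BJ)/def2-TZVP//B3LYP-D3(BJ)/def2-SVP in the gas phase came out 7.5 kcal/mol too high.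

The other side of the profile is a -54.4 kcal/mol reaction energy in enthalpy between the separate, relaxed molecules of the two sides at B3LYP-D3(BJ)/def2-TZVP//B3LYP-D3(BJ)/def2-SVP in the gas phase.

That leaves the look of the saddle point. For the carbon-carbon bond, C5-C8 stands at 19% of its change in bond order at the transition state. For the nitrogen-carbon bond, N1-C2 stands at 24% of its change in bond order. The mean is quickly written down: on average the two forming bonds stand at 22% of their change in bond order. As to where the saddle point lies along the way, the blind forecast that the transition state would be early holds: the transition state is early. With the geometries unchanged, a better level, ωB97M-V/def2-TZVP, gives this step a reaction energy of -67.0 kcal/mol in enthalpy.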